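`CC[C@:6]1(c2cccc(C#N)c2)[CH2:5][C:2](=O)[O:1]1`

Take the bonds C5-C6 and O1-C2, and keep them in view as you read the reaction: `CC[C@:6]1(c2cccc(C#N)c2)[CH2:5][C:2](=O)[O:1]1>>CC[C:6](c1cccc(C#N)c1)=[O:1].O=[C:2]=[CH2:5]`. The step drawn here, read from left to right, is a [2+2] cycloreversion of a beta-lactone to a ketene and a carbonyl compound.

What do you have on the left? Follow the labels around and you get a four-membered ring: C6 is bonded to C5, C5 to C2, C2 to O1, and O1 back to C6. It is a cyclic ester. O1 is the ring oxygen, and C2 is the carbonyl carbon, which carries a second oxygen outside the ring. That oxygen has no label, and none of its bonds is among those that change. C5 is a plain methylene carbon with two hydrogens, standing between C2 and C6.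

And C6? It bears four different groups: O1, C5, an ethyl group and an aromatic ring. That ring is a benzene ring with a cyano group in the meta position relative to the carbon joined to C6. C6 is therefore a stereocentre, drawn with one definite configuration.

Which bonds change? Both bonds you started with belong to the four-membered ring, and both go: C5-C6 breaks and O1-C2 breaks. So two bonds break, and no pair of atoms that was apart becomes bonded. The two pairs that stay joined each gain a bond order: C5-C2 rises to a double bond, and C6-O1 rises to a double bond.

What stands on the right? There are two neutral molecules. One is the ketene, in which C2 keeps its unlabelled oxygen and C5 is a methylene end. The other is a ketone, in which C6 is a carbonyl carbon bearing the ethyl group and the cyano-substituted aromatic ring.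

The geometries come from B3LYP-D3(BJ)/def2-SVP; the barriers, electronic energies in the gas phase, count from the reactant at its lowest located minimum. The barrier of this step: 53.8 kcal/mol at M06-2X/def2-TZVP; 55.1 kcal/mol at ωB97M-V/def2-TZVP; the move, +1.3 kcal/mol. In its class, 161 steps computed alike, the same change comes to +0.7 kcal/mol in the median and to between +0.1 kcal/mol and +1.6 kcal/mol in eight of ten: this step lies inside that span. What to allow for on a next step of this class computed alike: 0.9 kcal/mol around the barrier at M06-2X/def2-TZVP with the class's median added, as in eight of ten or more of these steps. Tried on this step: 54.5 kcal/mol expected, 55.1 kcal/mol found at ωB97M-V/def2-TZVP: off by 0.6 kcal/mol, inside the allowance.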